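A: The first thought on seeing `C[C:2]([C:5](N)=[C:4](N)N)=[C:7](C)C>>C[C:2]1=[C:5](N)[C:4](N)(N)[C:7]1(C)C` went to the two end carbons of the chain.

B: Whose thought, and what does the drawing show?

A: The forecaster's. In the drawing C4 carries two amino groups and C7 two methyl groups, while C5 carries one amino group and C2 one methyl group. C4-C7 forms and closes a four-membered ring, C5-C2 rises to a double bond, and C5-C4 and C2-C7 drop to single bonds.

B: What did the forecaster make of that?

A: The forecaster pictured a thermal ring closure of a diene, with C4 and C7 twisting toward each other. It thought that the three amino groups would make the diene electron rich and lower the barrier somewhat.

B: And the look of the saddle point?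

A: The forecaster reasoned that closure would cost energy, since a ring would be created and conjugation lost. It concluded that the saddle point should resemble the ring more than the open diene and should be late.

B: And the new bond at that point?

A: The forecaster expected C4-C7 to be still longer than a full single bond. It guessed a figure for that length and one for the barrier.

B: Now the calculation. What sort of path does it trace?

A: In the calculation, the path runs in one stage. As a convention, energies are given in electronic energy at ωB97M-V/def2-TZVP//B3LYP-D3(BJ)/def2-SVP in the gas phase, unless something else is named, and a barrier is counted from the minimum at the reactant end of the path.

B: How do the two ends compare?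

A: The calculation arrives at a reaction energy in electronic energy between the minima at the two ends of the path at ωB97M-V/def2-TZVP//B3LYP-D3(BJ)/def2-SVP in the gas phase that comes to 6.2 kcal/mol.

B: How high is the climb?

A: The computed profile has a barrier of 41.4 kcal/mol in electronic energy above the minimum at the reactant end of the path at ωB97M-V/def2-TZVP//B3LYP-D3(BJ)/def2-SVP in the gas phase. The blind forecast of 38.0 kcal/mol for the barrier in electronic energy above the minimum at the reactant end of the path at ωB97M-V/def2-TZVP//B3LYP-D3(BJ)/def2-SVP in the gas phase lies 3.4 kcal/mol under the calculated value.

B: And the new bond?

A: The optimised structures have C4-C7 at 2.26 Å at the transition state. The forecast of 2.15 Å for C4-C7 is 0.11 Å shorter than the calculated value and counts as a hit. The finished ring has C4-C7 at 1.61 Å at the product end of the path.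

B: What do the two end carbons carry?

A: By bond order is meant the Wiberg bond order in the IAO basis, by charge the IAO charge, at B3LYP-D3(BJ)/def2-SVP. The calculation assigns a charge of 0.22 e on C4 at the reactant end of the path, then a charge of 0.20 e on C4 at the transition state. Its other end carbon comes with a charge of -0.01 e on C7 at the reactant end of the path, then a charge of -0.03 e on C7 at the transition state.

B: How far have the four bonds come?

A: The computed bond orders include a C4-C7 bond order of 0.40 and a C5-C4 bond order of 1.17. Beside them stand a C5-C2 bond order of 1.49 and a C2-C7 bond order of 1.26. C4-C7 has covered 42% of the way to its product bond order.

B: And the position of the saddle point on the path?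

A: The blind forecast that the transition state would be late does not hold: the saddle point is central.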